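`C[c:9]1[n:3][n:6][cH:10][n:8][n:4]1.O=[N+]([O-])/[CH:5]=[CH:1]/C(F)(F)F>>C[C@:9]12[N:3]=[N:6][C@H:10]([N:8]=[N:4]1)[C@H:5]([N+](=O)[O-])[C@H:1]2C(F)(F)F`

`C[c:9]1[n:3][n:6][cH:10][n:8][n:4]1.CC/[CH:1]=[CH:5]/[N+](=O)[O-]>>CC[C@H:1]1[C@@:9]2(C)[N:3]=[N:6][C@H:10]([N:8]=[N:4]2)[C@@H:5]1[N+](=O)[O-]`

Taken from left to right as drawn, each of the two reactions is a Diels-Alder reaction of an azine with an alkene or allene.

In the trifluoromethyl member and the ethyl member alike, the left-hand side has the same six-membered ring of C9, N3, N6, C10, N8 and N4, with a methyl group on C9 and a hydrogen on C10. Beside it stands an alkene whose double bond joins C1 and C5, and C5 bears a nitro group. The right-hand side of each reaction is one bicyclic molecule. In it, C9 and C10 are the bridgeheads, linked by three bridges of two atoms each: N3-N6, N4-N8 and C1-C5. Two bonds are new, C9-C1 and C10-C5, and no connection between two atoms is gone. C1-C5 drops to a single bond, as do C9-N3, C9-N4, N6-C10 and N8-C10 of the original ring, while N3-N6 and N4-N8 rise to double bonds. The one group that differs stands on C1: it is the trifluoromethyl group in the trifluoromethyl member and the ethyl group in the ethyl member. On the left-hand side this group sits directly on the alkene carbon C1. On the right-hand side it sits directly on C1 of the bridge, the carbon now bonded to C9, so on both sides it stands on an atom whose bonds change.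

Two reaction energies within 1.0 kcal/mol of each other are too close to call; otherwise the more negative one is named as the lower; the level B3LYP-D3(BJ)/def2-SVP and the gas phase are common to the four reaction energies; either member's reaction energy is a difference between the separate, relaxed molecules of the two sides: right-hand side less left-hand side; the four numbers rest on the structures optimised at B3LYP-D3(BJ)/def2-SVP, on which the harmonic frequencies are computed at the same level; zero-point correction means adding, for each molecule, the energy that its harmonic vibrations keep at absolute zero.

In electronic energy, -22.0 kcal/mol is computed as the reaction energy of the trifluoromethyl member, -18.2 kcal/mol as that of the ethyl member: the trifluoromethyl member is lower in reaction energy by 3.8 kcal/mol.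

Taken in the zero-point-corrected energy, the reaction energy is -18.0 kcal/mol in the trifluoromethyl member's case and -14.0 kcal/mol in the ethyl member's; the two differ by 4.0 kcal/mol, with the trifluoromethyl member the lower.

The difference, the ethyl member's reaction energy less the trifluoromethyl member's, is what a formal exchange would cost or give: the ethyl member's reaction forwards together with the trifluoromethyl member's backwards.

From electronic energy to the zero-point-corrected energy, +4.0 kcal/mol is the shift of the trifluoromethyl member's reaction energy and +4.2 kcal/mol that of the ethyl member's; the difference reads +3.8 kcal/mol in electronic energy and +4.0 kcal/mol in the zero-point-corrected energy and so changes by 0.2 kcal/mol.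

The count for this class covers 319 pairs built from 277 reactions: a reaction energy shifts by 4.3 kcal/mol in the median, a difference by 0.3 kcal/mol (sizes only); eight in ten differences change by 0.6 kcal/mol at most; 233 pairs can be ranked in electronic energy, and in the zero-point-corrected energy the ranking is unchanged in 214, reversed in none and lost, as too close, in 19; this pair is one of the pairs counted for the class.

Looking ahead to the next pair of this class, carry the difference in electronic energy over unchanged; eight times out of ten the difference in the zero-point-corrected energy lies within 0.6 kcal/mol of that; the lower member stays the lower in 214 of 233 pairs that can be ranked; for a single reaction energy the median shift is 4.3 kcal/mol: at least twice a difference's 0.3 kcal/mol; the accuracy of the harmonic treatment is not what these counts test.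

Carried over unchanged, this pair's difference would be off by 0.2 kcal/mol, within the 0.6 kcal/mol allowed; and the trifluoromethyl member keeps the lower reaction energy from electronic energy to the zero-point-corrected energy.

How often such an estimate holds was counted on some computed cases of the class; for further cases it may hold less often.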